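`c1cc([C@H:8]2[CH:4]=[CH:9][CH2:7][N:5]=[N:2]2)co1>>c1cc(/[CH:8]=[CH:4]/[CH:9]=[CH2:7])co1.[N:2]#[N:5]`

`CC(=O)[C@@H:8]1[CH:4]=[CH:9][CH2:7][N:5]=[N:2]1>>CC(=O)/[CH:8]=[CH:4]/[CH:9]=[CH2:7].[N:5]#[N:2]`

One class holds both reactions shown: taken from left to right as drawn, either one is a retro-Diels-Alder loss of dinitrogen from a 3,6-dihydropyridazine to a diene.

Between the two structures one group is swapped: the 3-furyl member has a 3-furyl ring on C8, and the acetyl member has an acetyl group on C8, joined through its carbonyl carbon. The left-hand side of each reaction is one molecule, a six-membered ring running C8, C4, C9, C7, N5, N2 and back to C8, with a carbon-carbon double bond between C4 and C9 and a nitrogen-nitrogen double bond between N5 and N2. The right-hand side is two molecules: dinitrogen, made of N2 and N5, and an open-chain diene running from C8 to C7. C8-N2 breaks and C7-N5 breaks, which opens the ring. C8-C4 rises to a double bond, C9-C7 rises to a double bond, and C4-C9 drops to a single bond, and N5-N2 rises to a triple bond. On the left-hand side the group stands on C8 itself, an atom whose bonds change, with N2 and C4 as its ring neighbours. On the right-hand side it stands on the same atom, now an end of the diene, and C7 is the methylene end of that chain.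

Which member has the lower, that is the more negative, reaction energy is said only for differences above 1.0 kcal/mol; one definition serves both members: right-hand side less left-hand side, taken between the separate, relaxed molecules of the two sides; the four reaction energies are electronic energies, computed for the gas phase; the four numbers rest on the structures optimised at B3LYP-D3(BJ)/def2-SVP. At B3LYP-D3(BJ)/def2-SVP the reaction energy of the 3-furyl member is -39.1 kcal/mol and that of the acetyl member -36.2 kcal/mol; the 3-furyl member's reaction energy is the lower of the two, by 2.9 kcal/mol. The 3-furyl member has a reaction energy of -42.2 kcal/mol at ωB97M-V/def2-TZVP, the acetyl member one of -39.8 kcal/mol, so that the 3-furyl member lies 2.4 kcal/mol lower. The difference, the acetyl member's reaction energy less the 3-furyl member's, is itself a reaction energy: that of a formal exchange, the acetyl member's reaction run forwards and the 3-furyl member's run backwards. The shifts from B3LYP-D3(BJ)/def2-SVP to ωB97M-V/def2-TZVP are -3.1 kcal/mol (the 3-furyl member) and -3.6 kcal/mol (the acetyl member): the difference goes from +2.9 kcal/mol to +2.4 kcal/mol, a change of 0.5 kcal/mol. For this class the count runs over 315 pairs, which draw on 253 reactions: the median sizes are 4.5 kcal/mol for the shift of a reaction energy and 0.5 kcal/mol for the change of a difference; in eight pairs out of ten the change stays at 1.2 kcal/mol or less; for the 240 pairs that can be ranked at B3LYP-D3(BJ)/def2-SVP, the ranking at ωB97M-V/def2-TZVP is the same in 201, reversed in none and too close to call in 39; that count includes this pair. If the pair is a new one of this class, the difference at B3LYP-D3(BJ)/def2-SVP serves as the estimate at ωB97M-V/def2-TZVP, to within 1.2 kcal/mol eight times out of ten; the ranking is kept in 201 of 240 ranked pairs; the 0.5 kcal/mol of a difference compares with 4.5 kcal/mol for a reaction energy on its own: at least double; whether either level is right in itself, these counts do not say. Carried over unchanged, this pair's difference would be off by 0.5 kcal/mol, within the 1.2 kcal/mol allowed; the 3-furyl member stays the lower member, at B3LYP-D3(BJ)/def2-SVP and at ωB97M-V/def2-TZVP.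

How often such an estimate holds was counted on some computed cases of the class; for further cases it may hold less often.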